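Same two molecules in the flask, two ways to join them. One molecule is `C[N+:3](=[CH2:4])[N-:5]C(=O)C(F)(F)F`: a methylene carbon, C4, double-bonded to a positively charged nitrogen, N3, which bears a methyl group, and next to N3 a negatively charged nitrogen, N5, which bears the trifluoroacetyl group. The other is `C[C:6]#[C:2]c1ccoc1`: an alkyne with a methyl group on C6 and a furan ring on C2. C4 and N5 are the two ends that have to reach the alkyne, and either alkyne carbon can take either end.

Two bonds form on each path, and the paths differ in which atoms they pair. Path 2 joins C4 to C2 and N5 to C6: `C[N+:3](=[CH2:4])[N-:5]C(=O)C(F)(F)F.C[C:6]#[C:2]c1ccoc1>>C[N:3]1[CH2:4][C:2](c2ccoc2)=[C:6](C)[N:5]1C(=O)C(F)(F)F`. Path 1 swaps the pairing and joins C4 to C6 and N5 to C2: `C[N+:3](=[CH2:4])[N-:5]C(=O)C(F)(F)F.C[C:6]#[C:2]c1ccoc1>>C[N:3]1[CH2:4][C:6](C)=[C:2](c2ccoc2)[N:5]1C(=O)C(F)(F)F`. On both paths C4-N3 drops to a single bond, and the alkyne's triple bond ends up as the double bond of the new ring. Each product holds a five-membered ring, with N3 and N5 still joined to each other.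

For anyone making this ring, the fork comes down to where the substituents land. Path 2 gives `CC1=C(c2ccoc2)CN(C)N1C(=O)C(F)(F)F`, with the methyl group and the trifluoroacetyl group on neighbouring ring atoms. Path 1 gives `CC1=C(c2ccoc2)N(C(=O)C(F)(F)F)N(C)C1`, with the furan ring and the trifluoroacetyl group on neighbouring ring atoms.

Three questions are open. How far has each new bond come at each transition state? How high is each barrier? And what sets the two transition states apart?

Start with the bonds. Charges are IAO charges and bond orders are Wiberg bond orders in the IAO basis, at B3LYP-D3(BJ)/def2-SVP. On path 2 the new bonds are C4-C2 and N5-C6. C4-C2 stands at 39% of its change in bond order at the transition state of path 2, and N5-C6 stands at 18% of its change in bond order. On path 1 the new bonds are C4-C6 and N5-C2. C4-C6 stands at 38% of its change in bond order at the transition state of path 1, and N5-C2 stands at 12% of its change in bond order.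

Now the energies. Energies are given in electronic energy at ωB97M-V/def2-TZVP//B3LYP-D3(BJ)/def2-SVP in the gas phase and a barrier is counted from the separated molecules, unless something else is named. For the two transition states, from path 1 to path 2 the barrier in electronic energy above the separated molecules at ωB97M-V/def2-TZVP//B3LYP-D3(BJ)/def2-SVP in the gas phase goes down by 1.9 kcal/mol, from 14.6 kcal/mol to 12.7 kcal/mol. Beside that gap, path 2 is favoured over path 1, of the paths computed. Only some of the levels tried name the same winner, and the verdict here stands on the barriers just named.

What sets the two transition states apart? Begin with where each one lies along its path. In the calculation, the transition state is early in both paths. Which new bond has come further on each path? C4-C2 is further along than N5-C6 at the transition state of path 2, and at the transition state of path 1, N5-C2 is less advanced than C4-C6.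

Then the charges on the reacting atoms, path by path. The optimised structure on path 2 carries -0.14 e on C4 at the transition state of path 2 and -0.33 e on N5. Its alkyne carbons carry -0.09 e on C2 and 0.02 e on C6. The optimised structure on path 1 carries -0.12 e on C4 at the transition state of path 1 and -0.35 e on N5. Its alkyne carbons carry -0.07 e on C6 and 0.02 e on C2.

And the two products? The reaction energy in electronic energy between the separate, relaxed molecules of the two sides at ωB97M-V/def2-TZVP//B3LYP-D3(BJ)/def2-SVP in the gas phase on path 1, -56.6 kcal/mol, and that on path 2, -57.5 kcal/mol, are about the same. The same two transition states also stand side by side in a second comparison: the barrier in electronic energy above the separated molecules at B3LYP-D3(BJ)/def2-SVP in the gas phase on path 1, 7.4 kcal/mol, and that on path 2, 7.7 kcal/mol, are about the same.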